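Take the step as drawn, `FC(F)(F)c1ccc([C:6](=[O:2])[N-:9][N+:1]#[C:8]c2ccccc2)cc1>>FC(F)(F)c1ccc(-[c:6]2[o:2][c:8](-c3ccccc3)[n:1][n:9]2)cc1`, and look at what sits on the reacting atoms. C6 is a carbonyl carbon: besides O2 and N9 it carries a phenyl ring with a trifluoromethyl group at the para position. C8 carries an unsubstituted phenyl ring, and its one other partner is N1. As drawn, from left to right, this step is a ring closure of an N-acyl nitrile imine to a 1,3,4-oxadiazole.

On the left, a chain of four atoms runs between the two aryl rings: C6, N9, N1 and C8, with O2 attached to C6 as the carbonyl oxygen. The chain holds two formal charges, minus on N9 and plus on N1, and the molecule as a whole is neutral. N1 and C8 are joined by a triple bond. None of these five atoms bears a hydrogen, so no proton has to shift anywhere.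

Now the bonds. C8-O2 forms, and it is the one new bond between atoms that the reactant does not join. As drawn, no bond breaks. C6-O2 drops to a single bond. N9-C6 rises to a double bond. C8-N1, a triple bond on the left, stands as a double bond on the right. The nitrogen-nitrogen link is a single bond on both sides, and both formal charges are gone.

What is new on the right is a five-membered ring of one oxygen, two nitrogens and two carbons. C6 now bears O2, N9 and the substituted aryl ring, and C8 bears O2, N1 and the phenyl ring.

Both barriers count from the reactant at its lowest located minimum, at B3LYP-D3(BJ)/def2-SVP in the gas phase, with geometries and harmonic frequencies of that level; in this class one molecule passes through the saddle point. Added here is the change in zero-point energy, the energy that a molecule's vibrations keep even at absolute zero. 6.7 kcal/mol in electronic energy, 6.3 kcal/mol with zero-point energy: a correction of -0.4 kcal/mol. In the 97 reactions counted for this class the median correction is -0.4 kcal/mol, four in five from -0.5 kcal/mol to -0.3 kcal/mol. A margin of 0.1 kcal/mol around the electronic barrier less 0.4 kcal/mol took in at least four in five of these reactions: keep it for a further reaction. For this reaction the median correction gives 6.3 kcal/mol, the computed barrier 6.3 kcal/mol: a gap of 0.0 kcal/mol, inside the margin.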